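Question: for the step `C=[C:9](/[N:5]=[N:6]/N)[OH:8]>>C=[C:9]=[N:5][N:6](N)[OH:8]`, how does the computed barrier depend on the level at which the energy is evaluated?

The bonds change within a ring of four atoms at the saddle point: C9, N5, N6 and O8. In the reactant `C=[C:9]([OH:8])/[N:5]=[N:6]/N` the hydroxyl oxygen O8 sits on C9, and C9 is joined through N5 to N6, the nitrogen that also carries the amino group. In the product `C=[C:9]=[N:5][N:6](N)[OH:8]` the hydroxyl group stands on N6. Two events are therefore needed as drawn. O8-N6 forms. C9-O8 breaks. Along with them, N5-N6 drops to a single bond and C9-N5 rises to a double bond, so that C9 ends with a double bond on each side. The hydroxyl group keeps its hydrogen throughout; it moves as a whole from carbon to the nitrogen two atoms away.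

The saddle point and the minima on both sides of it were optimised at B3LYP-D3(BJ)/def2-SVP in the gas phase; each other level is a single point on those structures. For the energies, what follows is electronic energy at B3LYP-D3(BJ)/def2-SVP in the gas phase wherever nothing else is named, with each barrier counted from the minimum at the reactant end of the path.

What is open? How does the barrier respond when the energy is taken at a different level, in which direction, and by how much? And how high is it in each case?

The shifts come first, starting with the level whose name differs from the geometry's own only by the missing dispersion term: in electronic energy in the gas phase, the change from B3LYP-D3(BJ)/def2-SVP to B3LYP/def2-SVP//B3LYP-D3(BJ)/def2-SVP moves the barrier, counted from the minimum at the reactant end of the path, by 0.5 kcal/mol, which counts as about the same. Then the level with another functional and another basis set: in electronic energy in the gas phase, the change from B3LYP-D3(BJ)/def2-SVP to M06-2X/def2-TZVP//B3LYP-D3(BJ)/def2-SVP raises the barrier, counted from the minimum at the reactant end of the path, by 6.9 kcal/mol.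

Now the barriers themselves, in that order of levels. At the geometry's own level the calculation finds a barrier in electronic energy above the minimum at the reactant end of the path at B3LYP-D3(BJ)/def2-SVP in the gas phase that comes to 82.4 kcal/mol. The next single point yields a barrier in electronic energy above the minimum at the reactant end of the path at B3LYP/def2-SVP//B3LYP-D3(BJ)/def2-SVP in the gas phase that comes to 82.8 kcal/mol. The remaining single point has a barrier in electronic energy above the minimum at the reactant end of the path at M06-2X/def2-TZVP//B3LYP-D3(BJ)/def2-SVP in the gas phase that comes to 89.3 kcal/mol.

The reaction energies close the answer. The migration of the hydroxyl group comes with a reaction energy of 54.4 kcal/mol in electronic energy between the minima at the two ends of the path at B3LYP-D3(BJ)/def2-SVP in the gas phase. Next stands a reaction energy of 54.4 kcal/mol in electronic energy between the minima at the two ends of the path at B3LYP/def2-SVP//B3LYP-D3(BJ)/def2-SVP in the gas phase. The third value is a reaction energy of 53.0 kcal/mol in electronic energy between the minima at the two ends of the path at M06-2X/def2-TZVP//B3LYP-D3(BJ)/def2-SVP in the gas phase.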